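What happens in the step `COC(=O)C[S@:2](=[O:1])[S:4][CH:5](C)C>>COC(=O)C[S:2][OH:1].C[C:5](C)=[S:4]`, what barrier does it have at two levels of theory, and what should be allowed for on a next step of its class? In the reactant `COC(=O)C[S@:2](=[O:1])[S:4][CH:5](C)C`, S2 bears the doubly bonded oxygen O1, the sulfur S4 and a methylene carbon, and that methylene carbon carries a methyl ester group. S2 is drawn with a defined configuration. S4 sits on C5, the central carbon of an isopropyl group, and C5 bears two methyl groups and the hydrogen H5. The step drawn here, read from left to right, is a syn elimination of a thiosulfinate over five centres, giving a thiocarbonyl compound and a sulfenic acid. The single reactant gives two molecules. The bonds H5-C5 and S4-S2 break, and the bond H5-O1 forms. At the saddle point the reacting atoms O1, S2, S4, C5 and H5 form a ring of five atoms. S2-O1 drops to a single bond, and C5-S4 rises to a double bond. In the sulfenic acid `COC(=O)C[S:2][OH:1]`, O1 now bears the former H5, and S2 has lost S4. In `C[C:5](C)=[S:4]`, C5 now has S4 as its doubly bonded partner. The geometries come from B3LYP-D3(BJ)/def2-SVP; the barriers, electronic energies in the gas phase, count from the reactant at its lowest located minimum. The barrier of this step: 16.3 kcal/mol at B3LYP/def2-SVP; 16.9 kcal/mol at B3LYP-D3(BJ)/def2-SVP; the move, +0.6 kcal/mol. Its class, 96 steps computed alike, has a median of +0.7 kcal/mol for that change, with eight of ten from +0.1 kcal/mol to +1.9 kcal/mol: this step lies inside that span. The class's median move, +0.7 kcal/mol, is smaller than the allowance, so it is the allowance that counts; for a next step computed alike expect the barrier at B3LYP-D3(BJ)/def2-SVP within 1.2 kcal/mol of its barrier at B3LYP/def2-SVP plus the class's median: the sum lay that near in eight of ten or more of the steps counted. With no median added, this step's two barriers, 16.3 kcal/mol and 16.9 kcal/mol, are 0.6 kcal/mol apart; with the median added the sum reads 17.0 kcal/mol and misses by 0.1 kcal/mol: within the allowance. This step does not belong to the 96 steps counted. Oxidised sulfur needs a larger basis than def2-SVP. B3LYP-D3(BJ)/def2-SVP puts this step's barrier too low: on the same geometries ωB97M-V/def2-TZVP gives 29.2 kcal/mol.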